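Bonds to track in `O=C(c1cccc(F)c1)[N:2]1[CH:3]=[CH:1][CH2:9]1>>O=C(c1cccc(F)c1)/[N:2]=[CH:3]/[CH:1]=[CH2:9]`: N2-C9 is the bond that breaks, and no new bond forms between atoms that were apart. N2-C3 rises to a double bond, C1-C9 rises to a double bond, and C3-C1 drops to a single bond. As drawn, from left to right, this step is a ring opening of N-acyl-2-azetines to N-acyl-1-azadienes. On the left I have a four-membered ring of N2, C3, C1 and C9, with the acyl group on N2 and a fluorinated benzene ring on the carbonyl carbon of that group. On the right the same four atoms stand in an open chain, and N2 still carries the acyl group.

Note to self on how this was done: the saddle point and the minima on both sides were optimised at B3LYP-D3(BJ)/def2-SVP, and every other level here is a single point on those geometries. The structures stay the same from here on; only the level of the energy changes. Two things are open. How high is the saddle point between the ring and the chain? And how far does that number differ from one level to the next?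

The level is B3LYP-D3(BJ)/def2-SVP in the gas phase, the energies are given in electronic energy and a barrier is counted from the reactant at its lowest located minimum, unless something else is named. For the passage over the saddle point, the calculation gives a barrier that comes to 34.3 kcal/mol in electronic energy above the reactant at its lowest located minimum at B3LYP-D3(BJ)/def2-SVP in the gas phase. The two ends of the step come with a reaction energy that comes to -15.4 kcal/mol in electronic energy between the reactant and the product, each at its lowest located minimum at B3LYP-D3(BJ)/def2-SVP in the gas phase.

Now the rest, one functional at a time, barrier and then ends of the step, so that I can find each pair again later. Over the saddle point the next calculation yields a barrier that comes to 37.4 kcal/mol in electronic energy above the reactant at its lowest located minimum at M06-2X/6-311+G(d,p)//B3LYP-D3(BJ)/def2-SVP in the gas phase. For the two ends I get a reaction energy that comes to -13.6 kcal/mol in electronic energy between the reactant and the product, each at its lowest located minimum at M06-2X/6-311+G(d,p)//B3LYP-D3(BJ)/def2-SVP in the gas phase. Going from B3LYP-D3(BJ)/def2-SVP to M06-2X/6-311+G(d,p)//B3LYP-D3(BJ)/def2-SVP, in electronic energy in the gas phase, raises the barrier, counted from the reactant at its lowest located minimum, by 3.1 kcal/mol.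

What happens to these numbers when the basis set changes? The saddle point now comes with a barrier that comes to 38.0 kcal/mol in electronic energy above the reactant at its lowest located minimum at M06-2X/6-31G(d)//B3LYP-D3(BJ)/def2-SVP in the gas phase. The ends of the step carry a reaction energy that comes to -13.3 kcal/mol in electronic energy between the reactant and the product, each at its lowest located minimum at M06-2X/6-31G(d)//B3LYP-D3(BJ)/def2-SVP in the gas phase. Going from B3LYP-D3(BJ)/def2-SVP to M06-2X/6-31G(d)//B3LYP-D3(BJ)/def2-SVP, in electronic energy in the gas phase, raises the barrier, counted from the reactant at its lowest located minimum, by 3.7 kcal/mol.

And with another functional and another basis set again? Here the calculation arrives at a barrier that comes to 36.0 kcal/mol in electronic energy above the reactant at its lowest located minimum at ωB97M-V/def2-TZVP//B3LYP-D3(BJ)/def2-SVP in the gas phase. Between the ring and the chain stands a reaction energy that comes to -13.9 kcal/mol in electronic energy between the reactant and the product, each at its lowest located minimum at ωB97M-V/def2-TZVP//B3LYP-D3(BJ)/def2-SVP in the gas phase. Going from B3LYP-D3(BJ)/def2-SVP to ωB97M-V/def2-TZVP//B3LYP-D3(BJ)/def2-SVP, in electronic energy in the gas phase, raises the barrier, counted from the reactant at its lowest located minimum, by 1.7 kcal/mol.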